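`[H]/N=[C:5](\[O:7]C)[CH2:2]C.C[C:1]#[N:3]`

I start from the drawing. One molecule has a central carbon, C5, carrying three things: a methoxy group through O7, a doubly bonded nitrogen with its own hydrogen, and the carbon C2. C2 is a methylene carbon with a methyl group on it, and H2 is one of its two hydrogens. The other molecule is small: C1 carries a methyl group and a triple bond to N3. Here is the reaction:

`[H]/N=[C:5](\[O:7]C)[CH2:2]C.C[C:1]#[N:3]>>C[CH:2]=[C:5]=N.C/[C:1](=[N:3]/[H])[O:7]C`

I read the changes off that. On the product side the methoxy group sits on C1 and the former H2 sits on N3. So N3-H2 forms and C1-O7 forms. H2-C2 breaks and O7-C5 breaks. That makes two bonds made and two lost. C2-C5 is drawn single on the left and double on the right. C1-N3 is drawn triple on the left and double on the right. I commit to that list.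

What does each carbon end up with? C5 ends with two double bonds, to C2 and to its nitrogen. C2 keeps its methyl group and its other hydrogen. C1 ends up with a methoxy group, a doubly bonded nitrogen with a hydrogen, and a carbon group, the same set that C5 starts with. A hydrogen and a methoxy group both cross from one molecule to the other. Walking round the reacting atoms, I get C1, N3, H2, C2, C5, O7, and back to C1. That is the ring of six atoms at the transition state.

Three things are open. Where on the path does the transition state lie? How high is it? Do the bonds change together or one after the other?

I need two conventions for this. By bond order is meant the Wiberg bond order in the IAO basis, by charge the IAO charge. Unless something else is named, an energy here is an electronic energy at B3LYP-D3(BJ)/def2-SVP in the gas phase, and a barrier is counted from the complex of the two partners.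

Four bonds are worth watching: N3-H2 and C1-O7 on the making side, H2-C2 and O7-C5 on the breaking side. 1% into the stretch of the path in which the bonds change, the electronic energy at B3LYP-D3(BJ)/def2-SVP in the gas phase stands at 14.0 kcal/mol above the complex of the two partners; N3-H2 is 1.98 Å long (bond order 0.04), C1-O7 is 2.48 Å long (0.02), H2-C2 is 1.10 Å long (0.88), O7-C5 is 1.39 Å long (0.97).

Next I go to the top of the climb. Where is it? The transition state lies at 55% of the stretch of the path in which the bonds change, and judged by how far the bond changes have come, the transition state is late.

Now its height. The climb comes out as a barrier in electronic energy above the complex of the two partners at B3LYP-D3(BJ)/def2-SVP in the gas phase that comes to 76.0 kcal/mol. Beside it stands a barrier in electronic energy above the complex of the two partners at ωB97M-V/def2-TZVP//B3LYP-D3(BJ)/def2-SVP in the gas phase that comes to 82.8 kcal/mol.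

Now the sequence. Do the two bonds to the travelling hydrogen move as a pair? Along the path H2-C2 and N3-H2 change together. H2-C2 reaches half of its change at 48% of the stretch of the path in which the bonds change, and N3-H2 reaches half of its change at 49% of that stretch.

And the two carbon-oxygen bonds? C1-O7 reaches half of its change at 53% of that stretch, and O7-C5 reaches half of its change at 58% of that stretch.

How many stages does the path have? The path runs in one stage.

I take the same four bonds on the far side of the transition state. 76% into the stretch of the path in which the bonds change, the electronic energy at B3LYP-D3(BJ)/def2-SVP in the gas phase stands at 62.6 kcal/mol above the complex of the two partners; N3-H2 is 1.03 Å long (bond order 0.82), C1-O7 is 1.45 Å long (0.87), H2-C2 is 1.97 Å long (0.06), O7-C5 is 1.91 Å long (0.24). At 76% of that stretch the path is not yet at its end: the energy there lies 34.3 kcal/mol above the minimum at the product end of the path. The calculation gives a reaction energy of 28.3 kcal/mol in electronic energy between the minima at the two ends of the path at B3LYP-D3(BJ)/def2-SVP in the gas phase.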